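`C/[CH:8]=[C:1](\C)[C:5](O)(O)[OH:6]`

Which bonds among C1, C5, O6 and C8 have to be made and broken in `C/[CH:8]=[C:1](\C)[C:5](O)(O)[OH:6]>>C[CH:8]1[C:1](C)([OH:6])[C:5]1(O)O`?

The steps of one class all share one pattern of changing bonds between the same elements; in this step a carbon-carbon bond forms, a carbon-oxygen bond forms, a carbon-oxygen bond breaks and a carbon-carbon double bond becomes a single bond; the members are steps that start from one molecule, taken from a public data set and computed anew. For the class it counts which bonds change and which of them share an atom, nothing else in the molecule; no member has more than 10 non-hydrogen atoms.

What does the reactant hold at these atoms? It is one open-chain molecule with a single double bond, C1-C8. C8 carries a hydrogen and a methyl group. C1 carries a methyl group and is bonded to C5. C5 is a saturated carbon with three hydroxyl groups, and O6 is the oxygen of one of them.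

How far apart do the new partners start? C5 is bonded to C1, and C1 to C8, so the two atoms of the new carbon-carbon bond are the ends of a three-atom chain. O6 is bonded to C5, so it stands two bonds from C1, its new partner.

What happens to each bond? C5-O6 breaks, and C1-O6 forms. C5-C8 forms. C1-C8 drops to a single bond.

What is new in the product? A three-membered carbocycle of C1, C5 and C8 now stands in place of the open chain. C1 bears a methyl group and the hydroxyl group of O6, C5 bears two hydroxyl groups, and C8 bears a methyl group and a hydrogen.

In this class one molecule passes through the saddle point; its barriers here are measured from the minimum at the reactant end of the path, at B3LYP-D3(BJ)/def2-SVP, gas phase, on that level's own geometries and harmonic frequencies. Vibrations keep half a quantum each even at absolute zero: the zero-point energy; its change on the way to the saddle point goes into the barrier. In electronic energy the barrier is 76.6 kcal/mol, with zero-point energy 74.1 kcal/mol: this step's correction comes to -2.5 kcal/mol. 120 steps of the class are counted: their median correction is -2.5 kcal/mol, and four of five run from -3.4 kcal/mol to -1.7 kcal/mol; this step's correction lies inside that range. The rule to carry over: electronic barrier less 2.5 kcal/mol gives the barrier with zero-point energy, within 0.9 kcal/mol for at least four in five counted steps. Checked on this step itself: 74.1 kcal/mol from the rule, 74.1 kcal/mol from the calculation, a distance of 0.0 kcal/mol, inside the margin.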